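I start with what is drawn. The diene `[CH:3]1=[CH:4]C[CH:5]=[CH:7]1` meets a substituted acrolein: `O=C/[CH:1]=[CH:9]/Cl` in the chloro member, `O=C/[CH:1]=[CH:9]/C(F)(F)F` in the trifluoromethyl member. C1 carries the aldehyde. C9 is the other end of the alkene, and it carries the group I vary: a chlorine atom in one member, a trifluoromethyl group in the other. Nothing else differs. C4-C1 forms. C5-C9 forms. C1-C9, C3-C4 and C5-C7 drop to single bonds. C3-C7 rises to a double bond. The varied group sits directly on a carbon that gains a bond. In each member the reacting atoms form a ring of six atoms at the transition state, which is exo, with the aldehyde's carbonyl group s-cis to the reacting double bond beside it.

What should the change do? The forecaster reasoned that the diene would feed electron density into the acrolein. It reasoned that the trifluoromethyl group would pull on C1 and C9 alongside the aldehyde. It expected the chlorine atom to pull through the sigma framework as well, but its lone pairs would donate back and cancel part of that pull. The forecaster thought the larger trifluoromethyl group would brush against the ring, and that this would claw back part of the electronic gain without reversing it. The forecaster concluded that the trifluoromethyl member would have the lower barrier and guessed a size for the gap.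

The level is ωB97M-V/def2-TZVP//B3LYP-D3(BJ)/def2-SVP in the gas phase and the energies are given in electronic energy, unless something else is named; a barrier is counted from the separated molecules. The blind forecast that the trifluoromethyl member would have the lower barrier holds: the barrier in electronic energy above the separated molecules at ωB97M-V/def2-TZVP//B3LYP-D3(BJ)/def2-SVP in the gas phase for the chloro member, 14.3 kcal/mol, is higher than that for the trifluoromethyl member, 8.5 kcal/mol. On the size of the gap, the blind forecast of 1.5 kcal/mol for the gap by which the trifluoromethyl member would lie below the other, both barriers taken in electronic energy above the separated molecules at ωB97M-V/def2-TZVP//B3LYP-D3(BJ)/def2-SVP in the gas phase, came out 4.3 kcal/mol too small. Between the two members, the barrier in electronic energy above the separated molecules at ωB97M-V/def2-TZVP//B3LYP-D3(BJ)/def2-SVP in the gas phase of the chloro member lies 5.8 kcal/mol above that of the trifluoromethyl member.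

I keep that number and turn to the transition states. By bond order is meant the Wiberg bond order in the IAO basis, by charge the IAO charge, at B3LYP-D3(BJ)/def2-SVP. The transition state is early in both members.

Next I ask how the bond at the varied carbon stands against its partner bond, one member at a time. At the transition state of the chloro member, C5-C9 is further along than C4-C1. At the transition state of the trifluoromethyl member, C4-C1 is less advanced than C5-C9.

Now I look at the varied carbon itself. On that atom, the charge on C9 at the transition state of the trifluoromethyl member, -0.17 e, is more negative than that at the transition state of the chloro member, -0.11 e. For the remaining measures of the reacting atoms, the two members are about the same in the mean share of their change in bond order that the two forming bonds have made, the charge on C4, the charge on C5, the charge on C1 and the synchronicity, all at the transition state.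

Then I go to where the step ends: the reaction energy in electronic energy between the separate, relaxed molecules of the two sides at ωB97M-V/def2-TZVP//B3LYP-D3(BJ)/def2-SVP in the gas phase for the trifluoromethyl member, -33.8 kcal/mol, is lower than that for the chloro member, -30.4 kcal/mol. One more look at the barriers: the barrier in electronic energy above the separated molecules at B3LYP-D3(BJ)/def2-SVP in the gas phase for the chloro member, 7.9 kcal/mol, is higher than that for the trifluoromethyl member, 1.5 kcal/mol.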